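`C[N+:2](C)([O-:4])[CH2:5][C:1]#[C:8]C1OCCO1`

The bond to be made is C8-O4 and the bond to be broken is C5-N2 in the reaction `C[N+:2](C)([O-:4])[CH2:5][C:1]#[C:8]C1OCCO1>>C[N:2](C)[O:4][C:8](C1OCCO1)=[C:1]=[CH2:5]`. As drawn, from left to right, this step is a [2,3] shift of propargylamine N-oxides to O-allenyl hydroxylamines. The reactant is an amine oxide: N2 carries the formal positive charge and is bonded to two methyl groups, to the methylene carbon C5, and to O4, which carries the formal negative charge. C5 is joined by a single bond to C1, and C1 is joined to C8 by a triple bond. C1 bears nothing beyond these two carbon neighbours. C8 bears a five-membered cyclic acetal, a ring of two oxygen atoms and three carbon atoms, attached through the ring carbon that stands between the two oxygen atoms. In the product, O4 bridges N2 and C8, and neither nitrogen nor oxygen carries a formal charge. C1-C5 rises to a double bond, and C8-C1, a triple bond in the reactant, is a double bond in the product. C1 stands at the middle of a new allene, with the methylene end C5 on one side and C8, now bearing O4, on the other. The geometries come from B3LYP-D3(BJ)/def2-SVP; the barriers, electronic energies in the gas phase, count from the reactant at its lowest located minimum. From M06-2X/def2-TZVP to ωB97M-V/def2-TZVP this step's barrier goes from 23.1 kcal/mol to 20.7 kcal/mol: by -2.4 kcal/mol. The moves of 36 steps computed alike in its class have the median -2.0 kcal/mol; eight of ten of those steps lie between -2.7 kcal/mol and -1.0 kcal/mol: this step lies inside that span. Take what M06-2X/def2-TZVP gives for the barrier of a next step computed alike, add the class's median, and the result estimates the ωB97M-V/def2-TZVP barrier within an allowance of 1.0 kcal/mol: among the steps counted the allowance covered eight of ten or more. If nothing is added, this step's barrier at M06-2X/def2-TZVP is 2.4 kcal/mol off the one at ωB97M-V/def2-TZVP; the sum with the median is 21.1 kcal/mol, 0.4 kcal/mol the distance left: within the allowance. This step belongs to the 36 steps counted.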